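For the step `COc1ccc([C:3]2=[CH:10][C@H:7]3[O:6][C:8](=O)[C@:2]2(Cl)[CH:11]=[CH:4]3)cc1>>O=[C:8]=[O:6].COc1ccc(-[c:3]2[c:2](Cl)[cH:11][cH:4][cH:7][cH:10]2)cc1`, how high is the barrier, how long are the two breaking bonds at the transition state, and does that transition state come early?

The forecaster could see the structures, the bonds that change, the level and the medium, and it could see no number from the calculation. The drawing itself offers a good deal. In the reactant, the ring runs from C2 through C3, C10, C7, C4 and C11 back to C2. C2 carries the chlorine, and C3 carries the methoxyphenyl group. C3-C10 and C11-C4 are drawn as double bonds. A bridge of C8 and O6 spans the ring from C2 to C7, and C8 also carries a carbonyl oxygen. On the product side, C8 and O6 have left as carbon dioxide, and the ring that remains is a benzene ring with the chlorine on C2 and the methoxyphenyl group on C3. The bonds that break are C2-C8 and C7-O6.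

The step drawn here, read from left to right, is a retro-Diels-Alder loss of carbon dioxide from the bicyclic adduct of a 2-pyrone and an alkyne.

The forecaster reasoned that trading a bicyclic lactone for carbon dioxide and an aromatic ring should supply a very large driving force. It reasoned that the transition state should therefore come early. The forecaster judged C7-O6 to be the weaker of the two breaking bonds. It expected C7-O6 to be somewhat longer than C2-C8 at the transition state. The forecaster pictured both bonds as moderately stretched there. For the barrier, the forecaster reasoned that this loss of carbon dioxide should need heating and should stay slow at room temperature. It reasoned that the methoxyphenyl group on C3 and the chlorine on C2 should lower the barrier slightly.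

Now to the calculation, beginning with the geometry of the two breaking bonds. The path opens with a C2-C8 distance of 1.57 Å at the reactant end of the path and a C7-O6 distance of 1.47 Å. The optimised saddle point has a C2-C8 distance of 1.77 Å at the transition state. The forecast of 2.05 Å for C2-C8 came out 0.28 Å too long. The same structure shows a C7-O6 distance of 1.90 Å. The forecast of 2.15 Å for C7-O6 came out 0.25 Å too long.

Lengths alone leave open how far the electrons have moved, and bond orders and charges speak to that. The charges are IAO charges and the bond orders are of Wiberg's kind, in the IAO basis, at B3LYP-D3(BJ)/def2-SVP. The two breaking bonds carry a C2-C8 bond order of 0.63 at the transition state and a C7-O6 bond order of 0.46. The departing fragment has an O6-C8 bond order of 1.40. Within the ring, the bonds drawn double in the reactant show a C11-C4 bond order of 1.74 and a C3-C10 bond order of 1.63. The ring bonds at C2 come to a C2-C11 bond order of 1.09 and a C2-C3 bond order of 1.05, and those at C7 come to a C4-C7 bond order of 1.14 and a C7-C10 bond order of 1.18.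

The atoms of the departing fragment can be followed along the path as well. For the bridging oxygen, the calculation has a charge of -0.33 e on O6 at the reactant end of the path and a charge of -0.39 e on O6 at the transition state. Its carbon partner goes with a charge of 0.51 e on C8 at the reactant end of the path and a charge of 0.52 e on C8 at the transition state.

The question of position comes down to progress along each breaking bond. C2-C8 has covered 28% of the way to its product bond order, and C7-O6 has covered 47% of the way to its product bond order. At the transition state, C7-O6 is further along than C2-C8. On average the two breaking bonds stand at 38% of their change in bond order at the transition state. The blind forecast that the transition state would be early holds: the transition state is early.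

Energy is the remaining question. Unless something else is named, an energy here is an electronic energy at ωB97M-V/def2-TZVP on geometries from B3LYP-D3(BJ)/def2-SVP in the gas phase, and a barrier is counted from the minimum at the reactant end of the path. The path has a single stage. Across the whole step the calculation arrives at a reaction energy of -50.8 kcal/mol in electronic energy between the minima at the two ends of the path at ωB97M-V/def2-TZVP//B3LYP-D3(BJ)/def2-SVP in the gas phase. The climb to the transition state comes out as a barrier in electronic energy above the minimum at the reactant end of the path at ωB97M-V/def2-TZVP//B3LYP-D3(BJ)/def2-SVP in the gas phase that comes to 17.5 kcal/mol. The blind forecast of 27.0 kcal/mol for the barrier in electronic energy above the minimum at the reactant end of the path at ωB97M-V/def2-TZVP//B3LYP-D3(BJ)/def2-SVP in the gas phase came out 9.5 kcal/mol too high.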